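Good morning, everyone; pens down, and look first at the groups on the reacting atoms in this drawing: `CC(=O)[C:8]#[N+:4][S-:9].C1CC1[C:3](C1CC1)=[O:7]>>CC(=O)[C:8]1=[N:4][S:9][C:3](C2CC2)(C2CC2)[O:7]1`. In the left-hand molecule, C8 carries an acetyl group and is drawn with a triple bond to N4, which bears a formal positive charge. N4 is joined in turn to S9, which bears a formal negative charge. In the right-hand partner, C3 is a carbonyl carbon, double-bonded to O7, and it carries two cyclopropyl groups. Each of those groups is a three-membered ring.

Now move your eye across the arrow. Two bonds form: C8-O7 and S9-C3. O7-C3 drops to a single bond, and C8-N4 is drawn triple on the left and double on the right. The acetyl group stays on C8, and both cyclopropyl groups stay on C3. Walk round the new ring with your finger: C8, N4, S9, C3, O7 and back to C8. The product as drawn holds a five-membered ring, and the formal charges of the left-hand side are gone from it. The step drawn here, read from left to right, is a 1,3-dipolar cycloaddition of a nitrile sulfide to a carbonyl group.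

All of that you can read from the drawing alone. The energies and the shape of the path you cannot, and for those we turn to the calculation. Two conventions apply to everything that comes now. The setting, unless another is named: electronic energy, B3LYP-D3(BJ)/def2-SVP, the gas phase, with a barrier measured from the complex of the two partners. Bond orders are Wiberg bond orders in the IAO basis and charges are IAO charges.

Along the path the bonds change in one stage. Keep your eye on the two pairs of atoms, O7 with C8 and S9 with C3, as we walk along it. Where does the transition state lie? The transition state is reached at 45% of the stretch of the path in which the bonds change. And what do C8-O7 and S9-C3 look like at that spot? 45% of the way along the stretch of the path in which the bonds change, the electronic energy at B3LYP-D3(BJ)/def2-SVP in the gas phase lies 14.6 kcal/mol above the complex of the two partners; C8-O7 measures 1.86 Å (bond order 0.38), S9-C3 measures 2.66 Å (0.30). How high is that summit, then? The calculation gives a barrier of 14.6 kcal/mol at B3LYP-D3(BJ)/def2-SVP in the gas phase, in electronic energy, above the complex of the two partners, and beside it stands a barrier of 16.2 kcal/mol at ωB97M-V/def2-TZVP//B3LYP-D3(BJ)/def2-SVP in the gas phase, in electronic energy, above the complex of the two partners. How far have the new bonds come at this saddle point? Early or late is judged here by the bond orders: on average the two forming bonds have come 35% of their way at the transition state (early under 40%, late over 60%), which makes it early; the place on the way, in per cent of the stretch, is a second measure.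

Now go on along the path, past the summit, and look again at C8-O7 and S9-C3. 99% of the way along the stretch of the path in which the bonds change, the electronic energy at B3LYP-D3(BJ)/def2-SVP in the gas phase lies 9.4 kcal/mol below the complex of the two partners; C8-O7 measures 1.38 Å (bond order 0.99), S9-C3 measures 2.08 Å (0.81). From the point at 99% of that stretch the energy has 4.6 kcal/mol yet to fall to the minimum at the product end of the path. The calculation puts the step as a whole at a -14.0 kcal/mol reaction energy at B3LYP-D3(BJ)/def2-SVP in the gas phase, in electronic energy, between the minima at the two ends of the path. With the geometries unchanged, a better level, ωB97M-V/def2-TZVP, gives this step a reaction energy of -24.0 kcal/mol.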